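Let us look at what sits on the reacting atoms in `COC(OC)/[CH:4]=[S+:9]/[O-:7].C[C:8]#[C:6]Br>>COC(OC)[C@H:4]1[S:9][O:7][C:6](Br)=[C:8]1C`. C4 bears one hydrogen and a carbon with two methoxy groups, and it is doubly bonded to S9, which carries O7; S9 has a formal plus charge and O7 a formal minus charge. On the other partner, C8 bears a methyl group, C6 bears bromine, and the two are triply bonded. We can read off that C4-C8 and O7-C6 form, that C4-S9 drops to a single bond and that C8-C6 drops to a double bond, so a ring of five atoms closes.

The step drawn here, read from left to right, is a 1,3-dipolar cycloaddition of a sulfine (a thiocarbonyl oxide) to an alkyne.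

The forecaster reasoned that an alkyne should be a poorer partner than an alkene because its in-plane pi system would have to distort. The forecaster judged the sulfine a moderate dipole and expected a barrier somewhat above that of a nitrile oxide addition. For the overall energy, the forecaster reasoned that two new sigma bonds would replace one alkyne pi bond and the weak pi character of the carbon-sulfur and sulfur-oxygen links. It expected the weak sulfur-oxygen single bond of the ring to hold the energy release down, while the step should still run clearly downhill.

Before any energy goes on the board, we agree that the level is ωB97M-V/def2-TZVP//B3LYP-D3(BJ)/def2-SVP in the gas phase and the energies are given in electronic energy, unless something else is named; a barrier is counted from the separated molecules. For the saddle point, the calculation finds a 24.2 kcal/mol barrier in electronic energy above the separated molecules at ωB97M-V/def2-TZVP//B3LYP-D3(BJ)/def2-SVP in the gas phase. On the height of the climb, the blind forecast of 20.0 kcal/mol for the barrier in electronic energy above the separated molecules at ωB97M-V/def2-TZVP//B3LYP-D3(BJ)/def2-SVP in the gas phase was 4.2 kcal/mol too low.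

Now we walk through the kinds of energy for this same saddle point. The first correction brings us to a 25.3 kcal/mol barrier in electronic energy with zero-point energy above the separated molecules at ωB97M-V/def2-TZVP//B3LYP-D3(BJ)/def2-SVP in the gas phase. Next on the board comes a 24.9 kcal/mol barrier in enthalpy above the separated molecules at ωB97M-V/def2-TZVP//B3LYP-D3(BJ)/def2-SVP in the gas phase. Then we write a 37.2 kcal/mol barrier in free energy (harmonic, 1 atm) above the separated molecules at ωB97M-V/def2-TZVP//B3LYP-D3(BJ)/def2-SVP in the gas phase. Treating the low modes differently moves us on to a 38.1 kcal/mol barrier in free energy (low modes after Grimme, 1 atm) above the separated molecules at ωB97M-V/def2-TZVP//B3LYP-D3(BJ)/def2-SVP in the gas phase.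

The standard state of a free energy for dissolved molecules is unit molar concentration of each species, in place of unit pressure. On that footing we have a 35.3 kcal/mol barrier in free energy (harmonic, 1 M) above the separated molecules at ωB97M-V/def2-TZVP//B3LYP-D3(BJ)/def2-SVP in the gas phase. Its partner beside it is a 36.2 kcal/mol barrier in free energy (low modes after Grimme, 1 M) above the separated molecules at ωB97M-V/def2-TZVP//B3LYP-D3(BJ)/def2-SVP in the gas phase.

Now we keep the geometries and change the method. On the geometries optimised at B3LYP-D3(BJ)/def2-SVP, the saddle point's and those of the minima on both sides, the barrier in electronic energy above the separated molecules in the gas phase comes to 13.6 kcal/mol at B3LYP-D3(BJ)/def2-SVP, 22.5 kcal/mol at B3LYP/6-31G(d), 14.0 kcal/mol at PBE0-D3(BJ)/def2-SVP, 26.8 kcal/mol at ωB97X-D/def2-TZVP and 24.2 kcal/mol at ωB97M-V/def2-TZVP. Taking the columns in turn, in electronic energy in the gas phase, the change from B3LYP-D3(BJ)/def2-SVP to B3LYP/6-31G(d)//B3LYP-D3(BJ)/def2-SVP raises the barrier, counted from the separated molecules, by 8.8 kcal/mol. Next along the board, in electronic energy in the gas phase, the change from B3LYP-D3(BJ)/def2-SVP to PBE0-D3(BJ)/def2-SVP//B3LYP-D3(BJ)/def2-SVP moves the barrier, counted from the separated molecules, by 0.3 kcal/mol, which counts as about the same. At the end of the row, in electronic energy in the gas phase, the change from B3LYP-D3(BJ)/def2-SVP to ωB97X-D/def2-TZVP//B3LYP-D3(BJ)/def2-SVP raises the barrier, counted from the separated molecules, by 13.2 kcal/mol.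

Where does the step lead? We find a -52.0 kcal/mol reaction energy in electronic energy between the minima at the two ends of the path at ωB97M-V/def2-TZVP//B3LYP-D3(BJ)/def2-SVP in the gas phase. We also note a -60.7 kcal/mol reaction energy in electronic energy between the minima at the two ends of the path at B3LYP-D3(BJ)/def2-SVP in the gas phase. The calculation has a -57.1 kcal/mol reaction energy in electronic energy between the separate, relaxed molecules of the two sides at ωB97M-V/def2-TZVP//B3LYP-D3(BJ)/def2-SVP in the gas phase. The blind forecast of -38.0 kcal/mol for the reaction energy in electronic energy between the separate, relaxed molecules of the two sides at ωB97M-V/def2-TZVP//B3LYP-D3(BJ)/def2-SVP in the gas phase was 19.1 kcal/mol too high.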